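Let us begin with the ring of atoms in which the bonds change, and you read it off the step as drawn: `CC(C)/[CH:9]=[S+:5]/[O-:8].FC(F)(F)C(F)(F)[CH:7]=[CH2:3]>>CC(C)[C@H:9]1[S:5][O:8][C@@H:7](C(F)(F)C(F)(F)F)[CH2:3]1`. As drawn, from left to right, this step is a 1,3-dipolar cycloaddition of a sulfine (a thiocarbonyl oxide) to an alkene. This sulfine has two forms, and this step starts from the one with the larger group on carbon across from the oxygen; its barrier and reaction energy count from that form alone. Which atoms make up that ring? At the saddle point the five reacting atoms are C9, S5, O8, C7 and C3, and the transition state is endo, with the pentafluoroethyl group as the reference group. What do you see in the sulfine, `CC(C)/[CH:9]=[S+:5]/[O-:8]`? C9 carries an isopropyl group and one hydrogen and is double-bonded to S5; S5 bears the formal positive charge and holds O8, which bears the formal negative charge. And the alkene, `[CH2:3]=[CH:7]C(F)(F)C(F)(F)F`? C7 carries the pentafluoroethyl group and one hydrogen, and C3 is the methylene end. Which bonds change? Two bonds form: C9-C3 joins the sulfine carbon to the methylene end, and O8-C7 joins the oxygen to the carbon with the pentafluoroethyl group. In the same step C3-C7 drops to a single bond, and C9-S5 drops to a single bond. What is new in the product, `CC(C)[C@@H:9]1[CH2:3][C@H:7](C(F)(F)C(F)(F)F)[O:8][S:5]1`? It is a saturated ring holding sulfur and oxygen side by side: S5 and O8 carry no formal charges, C9 now bears C3 beside its isopropyl group, and C7 now bears O8 beside its pentafluoroethyl group. C9 and C7 are drawn as stereocentres. Measured from the separated molecules, the two barriers share one level, B3LYP-D3(BJ)/def2-SVP in the gas phase, which also gave geometries and harmonic frequencies; in this class two molecules meet at the saddle point. The zero-point energy is the vibrational energy left at absolute zero; the saddle point's share less the starting point's is added to the electronic barrier. The electronic barrier of this step, 8.3 kcal/mol, becomes 9.7 kcal/mol with zero-point energy: the correction amounts to +1.4 kcal/mol. 491 of this class's steps give a median correction of +1.5 kcal/mol; their middle four fifths span +1.3 kcal/mol to +1.8 kcal/mol; the step told here lies inside that range. For a further step of the class: its electronic barrier plus 1.5 kcal/mol, margin 0.3 kcal/mol: enough in at least four of five counted steps. Checked on this step itself: 9.8 kcal/mol from the rule, 9.7 kcal/mol from the calculation, a distance of 0.1 kcal/mol, inside the margin. Oxidised sulfur needs a larger basis than def2-SVP. B3LYP-D3(BJ)/def2-SVP puts this step's electronic barrier too low: on the same geometries ωB97M-V/def2-TZVP gives 20.7 kcal/mol.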